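On seeing `c1[nH]c(C(=O)/[CH:6]=[CH:5]/c2ccc(C(F)(F)F)cc2)cc1.[CH:3]1=[CH:8][CH:9]=[CH:7]C1.c1ccc(cc1)Nc1c(c(=O)c1Nc1ccccc1)=O>>FC(c1ccc(cc1)[C@@H:5]1[C@@H:6](C(c2ccc[nH]2)=O)[C@@H:7]2C[C@H:3]1[CH:8]=[CH:9]2)(F)F.c1cccc(Nc2c(Nc3ccccc3)c(=O)c2=O)c1`, the forecaster pictured the diphenylsquaramide as an activator bound to the ketone oxygen through its two nitrogen-hydrogen donors. As drawn, the step is a Diels-Alder reaction of an unsaturated carbonyl compound with a squaramide beside it. The forecaster was given the structures, the changing bonds, the method and the questions, and no number. In the drawn product, C5-C3 and C6-C7 are new bonds, and the diphenylsquaramide stands unchanged on both sides.

What has to be known first? How long is each new bond at the saddle point? The forecaster reasoned that polarisation by the carbonyl group would make C5 the electrophilic end of the alkene. Binding at the oxygen should strengthen this, and the para-trifluoromethylphenyl ring on C5 should add a little further electrophilicity. The forecaster expected C3 to attack C5 first, with charge flowing from the diene into the enone. The conjugation that the aryl group on C5 must partly give up should temper the difference between the two bonds and should not reverse it. So the forecaster expected C5-C3 to be the shorter of the two and C6-C7 to be much longer.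

And how high should the barrier be? The forecaster thought cyclopentadiene a very reactive and pre-organised diene, and it argued that the activation would lower the barrier further. The substituent on C5 and the lost conjugation with the aryl ring and the acylpyrrole should raise it. The forecaster concluded that these effects would balance at one figure for the barrier.

What stands behind the numbers that can test all this? The origin of both energies and geometries is OrbMol v2, which is a neural network potential. The potential approximates ωB97M-V/def2-TZVPD. Geometries and energies both carry a correction from a small network taught on similar steps at the potential's target DFT level. Barriers count from the starting minimum, as gas-phase electronic energy; in that minimum the molecules lie together as a single complex.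

What is the barrier, then? The calculation returns a 16.2 kcal/mol barrier. The blind forecast of 15.0 kcal/mol for the barrier lies 1.2 kcal/mol under the calculated value. And what of the energy of the step as a whole? The step carries a -21.4 kcal/mol reaction energy, between the two end minima, with the products together as one complex. Only one starting arrangement and conformer of the partners was followed.

How far have the bonds changed at the saddle point? The bond orders are of Wiberg's kind, taken from GFN2-xTB. The new bonds show a C5-C3 bond order of 0.36 in the transition state and a C6-C7 bond order of 0.23. What of the alkene? Its central bond has a C6-C5 bond order of 1.41. The diene part answers with a C3-C8 bond order of 1.44, a C8-C9 bond order of 1.39 and a C9-C7 bond order of 1.51.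

What yardstick do the lengths need? It comes from a C5-C3 distance of 1.57 Å at the product end of the path and a C6-C7 distance of 1.58 Å at the path's end. The saddle point itself shows C5-C3 measuring 2.11 Å in the transition state. The guess of 2.08 Å for C5-C3 is 0.03 Å shorter than the calculated value. And the partner bond? The optimised structure has C6-C7 measuring 2.35 Å at the saddle point. The forecast of 2.60 Å for C6-C7 is 0.25 Å longer than the calculated value. Not drawn is a hydrogen bond at all three points, from a hydrogen on nitrogen of the diphenylsquaramide to a carbonyl oxygen (two bonds from C6). Not drawn is a hydrogen bond at the transition state and at the end, from another hydrogen on nitrogen of the diphenylsquaramide to a carbonyl oxygen (two bonds from C6). The carbonyl group on the alkene lies under the diene (endo), and the other approach is not told here.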